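In the step `[CH:8]#[N+:9][NH-:3].CC(C)C[CH:7]=[C:2](C)C>>CC(C)C[C@@H:7]1[CH:8]=[N:9][NH:3][C:2]1(C)C`, the alkene carbon C7 carries one hydrogen and an isobutyl group, while the alkene carbon C2 carries two methyl groups. In the other partner, the terminal carbon C8 carries one hydrogen and is triple-bonded as drawn to N9, which bears a formal positive charge. N3 carries one hydrogen and a formal negative charge. Two bonds form, C8-C7 and N3-C2, and C7-C2 drops to a single bond while C8-N9 drops to a double bond. The product holds a five-membered ring of C7, C8, N9, N3 and C2.

The step drawn here, read from left to right, is a 1,3-dipolar cycloaddition of a nitrile imine to an alkene.

From the structures one would expect the groups on C2 and C7 to slow the approach of the partners. The forecaster judged the alkene an unactivated partner. It thought the electronic match mediocre. The forecaster expected a barrier above that of a better matched partner. The forecaster also expected the exchange of two pi bonds for two new sigma bonds to release energy. The new ring and the quaternary centre at C2 should trim that gain somewhat.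

How high is the saddle point? Unless the sentence names something else, read every energy as electronic energy at ωB97M-V/def2-TZVP on geometries from B3LYP-D3(BJ)/def2-SVP in the gas phase and every barrier as measured from the separated molecules. The calculation gives a 10.1 kcal/mol barrier in electronic energy above the separated molecules at ωB97M-V/def2-TZVP//B3LYP-D3(BJ)/def2-SVP in the gas phase. The blind forecast of 19.0 kcal/mol for the barrier in electronic energy above the separated molecules at ωB97M-V/def2-TZVP//B3LYP-D3(BJ)/def2-SVP in the gas phase was 8.9 kcal/mol too high.

The two partners also form a complex, and this complex offers a second zero. The same saddle point carries a 13.7 kcal/mol barrier in electronic energy above the complex of the two partners at ωB97M-V/def2-TZVP//B3LYP-D3(BJ)/def2-SVP in the gas phase. Counted from the complex of the two partners the barrier in electronic energy at B3LYP-D3(BJ)/def2-SVP in the gas phase is 4.7 kcal/mol higher than counted from the separated molecules. One caution: in a basis of this size each partner borrows the other's basis functions once the two are close, which lowers the complex and the transition state by a few kcal/mol against the separated molecules (basis-set superposition).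

The level of theory is the next thing to vary. Keeping the structures of the saddle point and of the minima on both sides as B3LYP-D3(BJ)/def2-SVP gave them, the barrier in electronic energy above the separated molecules in the gas phase is 6.7 kcal/mol at B3LYP-D3(BJ)/def2-SVP, 9.1 kcal/mol at B3LYP-D3(BJ)/def2-TZVP, 6.6 kcal/mol at PBE0-D3(BJ)/def2-SVP, 8.5 kcal/mol at PBE0-D3(BJ)/def2-TZVP and 10.1 kcal/mol at ωB97M-V/def2-TZVP. Each alternative level can now be set beside the one that supplied the geometries. Set against B3LYP-D3(BJ)/def2-SVP, B3LYP-D3(BJ)/def2-TZVP//B3LYP-D3(BJ)/def2-SVP raises the barrier, counted from the separated molecules, by 2.4 kcal/mol; both barriers are in electronic energy in the gas phase. Set against B3LYP-D3(BJ)/def2-SVP, PBE0-D3(BJ)/def2-SVP//B3LYP-D3(BJ)/def2-SVP moves the barrier, counted from the separated molecules, by 0.1 kcal/mol: the two values count as about the same; both barriers are in electronic energy in the gas phase. Set against B3LYP-D3(BJ)/def2-SVP, PBE0-D3(BJ)/def2-TZVP//B3LYP-D3(BJ)/def2-SVP raises the barrier, counted from the separated molecules, by 1.8 kcal/mol; both barriers are in electronic energy in the gas phase.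

Continuum solvent comes last, with two models for each of two solvents. Going from the gas phase to a conductor-like polarizable continuum model of acetonitrile at B3LYP-D3(BJ)/def2-SVP, in electronic energy, raises the barrier, counted from the separated molecules, by 2.8 kcal/mol. With the second model of the same solvent, going from the gas phase to the SMD (solvation model based on density) continuum model of acetonitrile at B3LYP-D3(BJ)/def2-SVP, in electronic energy, raises the barrier, counted from the separated molecules, by 2.0 kcal/mol. The other solvent enters in the same way. Going from the gas phase to a conductor-like polarizable continuum model of toluene at B3LYP-D3(BJ)/def2-SVP, in electronic energy, raises the barrier, counted from the separated molecules, by 1.6 kcal/mol. Its second model completes the set: going from the gas phase to the SMD (solvation model based on density) continuum model of toluene at B3LYP-D3(BJ)/def2-SVP, in electronic energy, moves the barrier, counted from the separated molecules, by 0.9 kcal/mol: the two values count as about the same.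

Where does the step lead? The step has a reaction energy of -67.8 kcal/mol in electronic energy between the separate, relaxed molecules of the two sides at ωB97M-V/def2-TZVP//B3LYP-D3(BJ)/def2-SVP in the gas phase. The blind forecast of -36.0 kcal/mol for the reaction energy in electronic energy between the separate, relaxed molecules of the two sides at ωB97M-V/def2-TZVP//B3LYP-D3(BJ)/def2-SVP in the gas phase was 31.8 kcal/mol too high. The path has a reaction energy of -64.2 kcal/mol in electronic energy between the minima at the two ends of the path at ωB97M-V/def2-TZVP//B3LYP-D3(BJ)/def2-SVP in the gas phase. The path also has a reaction energy of -56.9 kcal/mol in electronic energy between the minima at the two ends of the path at B3LYP-D3(BJ)/def2-SVP in the gas phase.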